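Start with what sits on the reacting atoms in `CC(=O)[N-:2][N+:1](C)=[CH2:9].N#C[CH:4]=[CH2:5]>>CC(=O)[N:2]1[N:1](C)[CH2:9][C@@H:4](C#N)[CH2:5]1`. The step drawn here, read from left to right, is a 1,3-dipolar cycloaddition of an azomethine imine to an alkene. The azomethine imine is `[CH2:9]=[N+:1](C)[N-:2]C(C)=O`, a chain of three atoms. N2 carries an acetyl group and the formal negative charge. Its neighbour N1 carries a methyl group and the formal positive charge, and it is double-bonded to the methylene carbon C9. The alkene is `[CH2:5]=[CH:4]C#N`. Its carbon C4 carries the cyano group and one hydrogen, while C5 is a methylene end with two hydrogens. Two bonds form: C9-C4 joins the methylene carbon of the azomethine imine to the carbon bearing the cyano group, and N2-C5 joins the acetyl-bearing nitrogen to the methylene end of the alkene. C9-N1 drops to a single bond, and C4-C5 drops to a single bond. The product `CC(=O)[N:2]1[CH2:5][C@H:4](C#N)[CH2:9][N:1]1C` carries neither formal charge. It is a five-membered ring of N2, N1, C9, C4 and C5, and C4 is a stereocentre, drawn as one configuration. A solvent model enters by single points alone, on the geometries optimised in the gas phase; each barrier stands above the separated molecules; every barrier here is an electronic energy at B3LYP-D3(BJ)/def2-SVP. The path computed for this step runs through the exo saddle point, though the endo one is lower in energy. For this step the calculation gives a barrier of 2.1 kcal/mol in the gas phase and of 2.5 kcal/mol in a conductor-like polarizable continuum model of toluene, a shift of +0.4 kcal/mol with the change of medium. Among the steps counted for the class, 222 in all, the shift of the barrier has +1.6 kcal/mol as its median and +0.8 kcal/mol to +2.6 kcal/mol as the span of eight in ten; this step belongs to those counted and lies below that span. For a further step that belongs to this class, its barrier in the gas phase plus 1.6 kcal/mol stands for the one in the conductor-like model of toluene; the margin on that is 1.0 kcal/mol (so far does the span reach from its median); the margin takes up the spread of the shift: how near a continuum model comes to a real solvent is another matter; at 1.0 kcal/mol the margin is over half of the median's 1.6 kcal/mol: the rule says which way the barrier shifts rather than how far. For the step at hand, 2.1 kcal/mol plus 1.6 kcal/mol gives 3.7 kcal/mol; in the conductor-like model of toluene the calculation finds 2.5 kcal/mol, a distance of 1.2 kcal/mol, outside the margin; with nothing added the gap would be 0.4 kcal/mol: on this step the rule does worse than leaving the barrier as it is.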